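The question is which bonds have to be made and broken in `[CH:8]#[N+:6][NH-:5].CC(=O)O[CH:7]=[CH2:1]>>CC(=O)O[C@@H:7]1[CH:8]=[N:6][NH:5][CH2:1]1`, and what barrier the step carries.

As drawn, from left to right, this step is a 1,3-dipolar cycloaddition of a nitrile imine to an alkene.

Two bonds have to be made, C8-C7 and N5-C1, and none is lost outright. C8-N6 is triple in the nitrile imine and double in the product, and C7-C1 drops to a single bond. The nitrile imine `[CH:8]#[N+:6][NH-:5]` is the parent compound: C8 carries one hydrogen, N6 the formal positive charge, and N5 the formal negative charge and one hydrogen. The alkene `[CH2:1]=[CH:7]OC(C)=O` is vinyl acetate, whose C7 bears the acetate oxygen and one hydrogen, while C1 is the unsubstituted methylene end. In `CC(=O)O[C@@H:7]1[CH:8]=[N:6][NH:5][CH2:1]1` both formal charges are gone, and C7, C8, N6, N5 and C1 make a five-membered ring, with C7 a stereocentre as drawn.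

Nothing was optimised in a solvent model: the gas-phase geometries are kept, and the energy in such a model is computed on them as they are; the level is B3LYP-D3(BJ)/def2-SVP throughout, and the kind of energy is electronic; barriers are heights above the separated molecules. For this step a barrier of 6.7 kcal/mol in the gas phase stands beside one of 10.0 kcal/mol in a conductor-like polarizable continuum model of acetonitrile, a shift of +3.3 kcal/mol with the change of medium. Across the 217 steps counted in this class, the median shift of the barrier is +2.2 kcal/mol; eight of ten lie between +1.4 kcal/mol and +3.0 kcal/mol; this step is one of the counted; it lies above that span. Turning to a further step of this class, to get the barrier in the conductor-like model of acetonitrile, add 2.2 kcal/mol to the one in the gas phase; the margin on that is 0.8 kcal/mol, the farthest that the span runs from its median; the margin is on the shift alone, not on how true the continuum model is. Taking this step as the case, 6.7 kcal/mol plus 2.2 kcal/mol is 8.9 kcal/mol, beside 10.0 kcal/mol computed in the conductor-like model of acetonitrile; the gap, 1.1 kcal/mol, lies outside the margin; without the 2.2 kcal/mol of the rule the gap is 3.3 kcal/mol.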